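Let us put the step on the board and look at it for a while: `C/[CH:8]=[CH:4]/Cl.Fc1c(F)c(F)c([C:6](=[O:3])[O:1][OH:7])c(F)c1F>>C[C@H:8]1[C@H:4](Cl)[O:7]1.Fc1c(F)c(F)c([C:6]([OH:3])=[O:1])c(F)c1F`. The forecaster pictured O7 reaching both C4 and C8 in one event, with O7-O1 stretching and H7 sliding across to O3. The step drawn here, read from left to right, is an epoxidation of an alkene by a peracid (the Prilezhaev reaction). Partner A is `C/[CH:8]=[CH:4]/Cl`, which bears C4 and C8, and partner B is `[O:3]=[C:6]([O:1][OH:7])c1c(F)c(F)c(F)c(F)c1F`, which bears O1, O3, H7, C6 and O7.

We read the drawing atom by atom. In partner A, C4 and C8 are joined by the double bond; C4 bears the chlorine and C8 bears the methyl group. In partner B, C6 carries the carbonyl oxygen O3 and the peroxide chain, which runs through O1 to O7, and O7 bears H7. C6 also stands on a ring with five fluorines. As drawn, C8-O7, C4-O7 and H7-O3 form, while O7-H7 and O7-O1 break.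

What sets the height of the climb? The forecaster reasoned that the chlorine on C4 would draw electron density out of the double bond by induction. That should make partner A a poorer nucleophile and raise the barrier. The methyl group on C8 should give part of that back by donation. The pentafluorinated ring on partner B should withdraw strongly and make O7 more electrophilic, which should lower the barrier. The forecaster concluded that the barrier above the complex would come from the balance of these opposing pulls.

And the geometry? The forecaster expected H7 to stay on O7, with O7-H7 stretched only slightly. It reasoned that O7-O1 would already have stretched a good way. The forecaster judged the transition state central, setting the stretched O7-O1 against the almost intact O7-H7.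

Now we turn to the calculation, and we fix our terms: energies are given in electronic energy at ωB97M-V/def2-TZVP//B3LYP-D3(BJ)/def2-SVP in the gas phase and a barrier is counted from the complex of the two partners, unless something else is named. We find a single imaginary frequency of 422i cm-1 at the saddle point, and the path has a single stage. The step as drawn comes with a reaction energy that comes to -59.5 kcal/mol between the minima at the two ends of the path, in electronic energy at ωB97M-V/def2-TZVP//B3LYP-D3(BJ)/def2-SVP in the gas phase. The calculation gives a barrier of 26.1 kcal/mol above the complex of the two partners, in electronic energy at ωB97M-V/def2-TZVP//B3LYP-D3(BJ)/def2-SVP in the gas phase. The blind forecast of 16.0 kcal/mol for the barrier in electronic energy above the complex of the two partners at ωB97M-V/def2-TZVP//B3LYP-D3(BJ)/def2-SVP in the gas phase turned out 10.1 kcal/mol too low.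

Let us go through the distances, beginning with the peroxide link, which has an O7-O1 distance of 1.43 Å at the reactant end of the path and an O7-O1 distance of 1.84 Å at the transition state. The forecast of 1.88 Å for O7-O1 turned out 0.04 Å too long, which counts as a hit.

The bond from oxygen to hydrogen is the next one on the board, with an O7-H7 distance of 0.99 Å at the reactant end of the path and an O7-H7 distance of 1.01 Å at the transition state. The forecast of 1.01 Å for O7-H7 turned out exactly right, which counts as a hit.

That leaves the three contacts that are being made. C4-O7 at the transition state, 2.21 Å, is longer than C8-O7, 1.97 Å, and H7-O3 at the transition state, 1.68 Å, is longer than O7-H7, 1.01 Å. We write beside them where the path ends up: a C8-O7 distance of 1.46 Å at the product end of the path, a C4-O7 distance of 1.40 Å and an H7-O3 distance of 0.99 Å.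

Distances alone will not carry us further, and we need a second ruler: by bond order is meant the Wiberg bond order in the IAO basis, by charge the IAO charge, at B3LYP-D3(BJ)/def2-SVP. Looking at the frontier orbitals of the two partners, the gap from the HOMO of partner A to the LUMO of partner B at B3LYP-D3(BJ)/def2-SVP, 4.4 eV, is smaller than the gap from the HOMO of partner B to the LUMO of partner A at B3LYP-D3(BJ)/def2-SVP, 7.8 eV. Charge moves between the two molecules: partner A has given up 0.35 e of charge at the transition state, and partner B has taken up 0.35 e of charge at the transition state. On the peroxide oxygen O1 we compare a charge of -0.15 e on O1 at the reactant end of the path with a charge of -0.33 e on O1 at the transition state.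

How far has each bond come at the saddle point? O7-O1 stands at 48% of its change in bond order, and C8-O7 stands at 39% of its change in bond order. C4-O7 stands at 25% of its change in bond order, while H7-O3 stands at 12% of its change in bond order, and O7-H7 stands at 8% of its change in bond order. The several forming and breaking bonds have made 27% of their change in bond order on average, with a synchronicity of 0.68 at the transition state. The blind forecast that the transition state would be central does not hold: this is an early transition state.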